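Notes to self on one fragmentation step. What the forecaster could see: the drawn structures, the list of bonds that change, and what was asked. What it could not see: any number from the calculation.

The structures, read directly. The reactant is `[H]/N=[C:8](/[C:2](O)=[CH:6]\[CH3:7])[CH2:9]O`; the products are `O[CH3:9]` and `N=[C:8]=[C:2](O)[CH:6]=[CH2:7]`. H7 sits on the methyl carbon C7 in the reactant and on C9 in the product. So C7-H7 breaks, C9-H7 forms, and C9-C8 breaks, which splits one molecule into two. In the carbon chain, C7-C6 rises to a double bond, C2-C6 drops to a single bond, and C2-C8 rises to a double bond. The reacting atoms H7, C7, C6, C2, C8 and C9 form a ring of six atoms at the transition state.

Now the forecast. The forecaster reasoned that the groups around the ring would do nothing decisive for the barrier. It reasoned that the cost of giving up a carbon-carbon bond and a carbon-hydrogen bond in one step to make a cumulated product should remain, and the barrier guess was expected to carry that cost. The forecaster judged the product side to lie above the reactant. On position its committed guess was that the transition state would be central. The forecaster pictured the hydrogen as shared about evenly between its two carbons, so C7-H7 should be stretched. It expected C9-C8 to be pulled out further toward rupture than the hydrogen transfer.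

Then the calculation, geometry before energy. The saddle point shows C9-H7 at 1.52 Å and C7-H7 at 1.29 Å and C9-C8 at 2.59 Å at the transition state. A note on definitions for the next lines: the bond orders are of Wiberg's kind, in the IAO basis and the charges are IAO charges, at B3LYP-D3(BJ)/def2-SVP on the data set's geometries. For the hydrogen, the calculation gives a C7-H7 bond order of 0.55 at the transition state and a C9-H7 bond order of 0.37. It thus puts the hydrogen more on the side of C7 than the forecaster's picture of about even sharing did. For the carbon-carbon bond it gives a C9-C8 bond order of 0.25. On how much of its change each bond shows: C7-H7 has made 42% of its change in bond order, and C9-H7 has made 38% of its change in bond order. For the third bond, C9-C8 has made 75% of its change in bond order. Comparing it with the hydrogen's old bond: at the transition state, C7-H7 is less advanced than C9-C8. As an average, the three forming and breaking bonds have made 52% of their change in bond order on average at the transition state.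

Energies next, convention noted once: what follows is electronic energy at B3LYP-D3/TZVP in the gas phase wherever nothing else is named, with each barrier counted from the reactant as the data set optimised it on its own. The energies are the RGD1 data set's own, at B3LYP-D3/TZVP; the set assigned the saddle point to this reaction with a trained classifier and reports no path followed from it at a DFT level; bond orders and charges are ours, at B3LYP-D3(BJ)/def2-SVP on the data set's geometries. For the forward step the calculation gives a barrier of 86.2 kcal/mol in electronic energy at B3LYP-D3/TZVP in the gas phase (above the reactant as the data set optimised it on its own). Between the two sides it gives a reaction energy of 39.1 kcal/mol in electronic energy at B3LYP-D3/TZVP in the gas phase (between the molecules of the two sides, each as the data set optimised it on its own). For the back reaction it gives a reverse barrier of 47.1 kcal/mol in electronic energy at B3LYP-D3/TZVP in the gas phase (above the separate products, each as the data set optimised it on its own).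

Verdicts, item by item. On the barrier: the blind forecast of 48.0 kcal/mol for the barrier in electronic energy at B3LYP-D3/TZVP in the gas phase (above the reactant as the data set optimised it on its own) came out 38.2 kcal/mol too low. On the hydrogen's old bond: the blind forecast of 1.38 Å for C7-H7 at the transition state came out 0.09 Å too long, which counts as a hit. On the carbon-carbon bond: the forecast of 2.10 Å for C9-C8 came out 0.49 Å too short. On the position of the saddle point: the blind forecast that the transition state would be central holds: the transition state is central.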